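Notes to self on the hydrogen shift in `CC(N)C#CN`. What the forecaster could see: the drawn reactant and product, the list of bonds that change, and the method to be used. What it could not see: any energy, any length, any bond order from the calculation. The whole reaction with labels is `C[CH:9](N)[C:3]#[C:8][NH2:5]>>C/[C:9](N)=[CH:3]/[C-:8]=[NH2+:5]`.

Reading the drawing. C9 carries a methyl group, an amino group and H9, and it is joined to C3, one end of the triple bond. The other alkyne carbon, C8, carries the amino nitrogen N5. H9 moves from C9 to its neighbour C3, so C9-H9 breaks and C3-H9 forms. In the product, `C/[C:9](N)=[CH:3]/[C-:8]=[NH2+:5]`, C9-C3 is drawn as a double bond, C3-C8 as a single bond and N5-C8 as a double bond, with a formal minus on C8 and a formal plus on N5. The three atoms C9, H9 and C3 make up the ring at the transition state, and N5-C8 lies outside that ring.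

Now the forecast, shortened. The forecaster pictured a three-centre arrangement with H9 bridging C9 and C3. It reasoned that such a shift should be very costly in a plain hydrocarbon. The forecaster argued that the amino group on C8 would push electron density toward C3, and that the amino group on C9 would support the carbon that H9 leaves. It reasoned that this push and pull should give the migration the character of a proton transfer, and that the barrier should come down for that. The forecaster thought that the tight three-centre geometry would still keep the climb costly. The forecaster assumed a nearly balanced reaction, so it expected a central transition state. H9 should then sit about equally distant from both carbons, and the forecaster expected the breaking bond to be a touch shorter than the forming one.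

On to what the calculation has. For the geometry I start with the bond that is made. The optimised saddle point has C3-H9 measuring 1.35 Å at the transition state, against C3-H9 measuring 1.11 Å at the product end of the path. The blind forecast of 1.38 Å for C3-H9 at the transition state was 0.03 Å too long, which counts as a hit. The bond that is given up starts with C9-H9 measuring 1.11 Å at the reactant end of the path, and the saddle point shows C9-H9 measuring 1.42 Å at the transition state. On that distance, the forecast of 1.32 Å for C9-H9 was 0.10 Å too short, which counts as a hit. But the guess that the breaking bond would be a touch shorter than the forming one does not hold: C9-H9 is the longer of the two. The vibration that carries the molecule across has a single imaginary frequency of 1233i cm-1.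

How far along are the bonds at that point? A convention to write down here: charges are IAO charges and bond orders are Wiberg bond orders in the IAO basis, at B3LYP-D3(BJ)/def2-SVP. By that count C3-H9 has made 44% of its change in bond order at the transition state, and C9-H9 has made 54% of its change in bond order. The bonds that only change their order stand at a C9-C3 bond order of 1.21, a C3-C8 bond order of 1.89 and an N5-C8 bond order of 1.38. On average the two forming and breaking bonds stand at 49% of their change in bond order. As for where the saddle point lies on the path, the blind forecast that the transition state would be central holds: this is a central transition state.

Energies come at the end. The convention for them: barriers are counted from the minimum at the reactant end of the path; unless something else is named they are given in electronic energy, in the gas phase, at ωB97M-V/def2-TZVP//B3LYP-D3(BJ)/def2-SVP. The two ends of the path are separated by a -6.4 kcal/mol reaction energy in electronic energy between the minima at the two ends of the path at ωB97M-V/def2-TZVP//B3LYP-D3(BJ)/def2-SVP in the gas phase. At this level the reaction is more downhill than the nearly balanced one that the forecaster assumed. The climb comes out as a 51.2 kcal/mol barrier in electronic energy above the minimum at the reactant end of the path at ωB97M-V/def2-TZVP//B3LYP-D3(BJ)/def2-SVP in the gas phase. Set against that number, the blind forecast of 52.0 kcal/mol for the barrier in electronic energy above the minimum at the reactant end of the path at ωB97M-V/def2-TZVP//B3LYP-D3(BJ)/def2-SVP in the gas phase was 0.8 kcal/mol too high, which counts as a hit.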